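In `[CH:1]#[CH:4].CCO[BH:7]OCC>>CCO[B:7](OCC)[CH:1]=[CH2:4]`, the bonds to make are C1-B7 and C4-H7, and the bond to break is B7-H7.

As drawn, from left to right, this step is a hydroboration of an alkyne by a free monomeric borane, boron and hydrogen adding to one side over four centres.

What are the molecules on the two sides? The left side holds two: ethyne, with C1 and C4 joined by a triple bond, and diethoxyborane, whose B7 carries H7 and two ethoxy groups, each bound through its oxygen. The right side holds one molecule, diethyl ethenylboronate, in which C1 and C4 are joined by a double bond.

Where does the hydrogen on boron end up? H7 passes from B7 to C4, and C1 takes its place on B7.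

What else sits at the reacting carbons? In ethyne, C1 and C4 each bear one hydrogen. In the product, C1 bears its hydrogen and B7, and C4 bears two hydrogens, the former H7 and its own, as a methylene end.

The geometries come from B3LYP-D3(BJ)/def2-SVP and stay the same at both levels; a reaction energy is the difference between the separate, relaxed molecules of the two sides; the energies are electronic, in the gas phase.

This step's reaction energy reads -53.4 kcal/mol at B3LYP-D3(BJ)/def2-SVP and -48.6 kcal/mol at B3LYP-D3(BJ)/def2-TZVP; the shift is +4.8 kcal/mol.

Over 104 counted steps of this class, the same change of level shifts the reaction energy by +4.4 kcal/mol in the median, by +4.0 kcal/mol to +5.3 kcal/mol in eight of ten; among those counted, this step lies inside that span.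

With a further step of this class in hand, the reaction energy at B3LYP-D3(BJ)/def2-TZVP is estimated as the one at B3LYP-D3(BJ)/def2-SVP plus 4.4 kcal/mol, usually to within 0.9 kcal/mol, as far as that span reaches from the median; that margin is on the change of level alone.

For this step the rule yields -53.4 kcal/mol plus 4.4 kcal/mol, that is -49.0 kcal/mol; the calculation at B3LYP-D3(BJ)/def2-TZVP has -48.6 kcal/mol, a gap of 0.4 kcal/mol, inside the margin.

How often such an estimate holds was counted on some computed cases of the class; for further cases it may hold less often.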